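The bonds at issue in `C([CH:1]=[CH2:7])Oc1[c:9]c(n(c(c1C)=O)Cc1ccc(-c2ccccc2-c2n[nH]nn2)cc1)CCC>>n1nc(n[nH]1)-c1ccccc1-c1ccc(Cn2c(CCC)[c:9]3c(c(c2=O)C)OC[CH:1][CH2:7]3)cc1` are C7-C9 and C7-C1. C7-C9 is the one new bond, and C7-C1 becomes single. As drawn, the step is a six-membered ring closure by an aryl radical on an allyl group.

The drawn structures settle the connectivity around these atoms. C9 is a ring carbon that bears no hydrogen and is drawn as the radical centre of the reactant; its two ring neighbours carry the propyl group and the oxygen of the allyl group. C7 is the terminal methylene of the allyl group, and C1 is the next carbon inward, joined to the methylene that sits on oxygen. In the product, C7 links C9 to C1, and the radical centre is drawn at C1.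

The drawings leave the geometry of the transition state open. How far apart do C7 and C9 stand there, and how does C7-C1 compare with the double bond of the reactant? The calculation returns C7-C9 measuring 2.35 Å in the transition state, beside C7-C1 of length 1.34 Å in the transition structure. The second of these lengths has its counterparts in C7-C1 measuring 1.32 Å at the reactant end of the path and C7-C1 measuring 1.49 Å at the path's product end. The counterpart for the other bond is C7-C9 measuring 1.51 Å at the path's end.

Two questions of energy remain: how high does the barrier lie, and how does the product compare with the reactant? In what follows, barriers count from the starting minimum, in gas-phase free energy (298 K and 1 atm, low modes after Grimme). The coordinates and energies were computed with the neural network potential OrbMol v2. The step has a barrier that comes to 7.8 kcal/mol. Its balance is a -36.7 kcal/mol reaction energy from the first minimum to the last. The path started from one starting conformer. The potential was fitted to ωB97M-V/def2-TZVPD.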